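Begin with the groups on the atoms that will react. In `C=C[C:7]#[N+:6][O-:3]`, C7 carries a vinyl group and is joined by a triple bond to the positively charged N6, which bears the negatively charged O3. In `CCO[C:4]#[CH:2]`, C4 carries an ethoxy group, and C2, at the other end of the triple bond, carries one hydrogen. The step as drawn is `C=C[C:7]#[N+:6][O-:3].CCO[C:4]#[CH:2]>>C=C[c:7]1[n:6][o:3][c:4](OCC)[cH:2]1`. As drawn, from left to right, this step is a 1,3-dipolar cycloaddition of a nitrile oxide to an alkyne. Two bonds form, C7-C2 and O3-C4. At the transition state the reacting atoms make a ring of five.

What would you expect from these structures alone? The forecaster reasoned that the vinyl group should make the dipole somewhat more electrophilic at C7. It reasoned that the ethoxy oxygen should push density onto C2, making C2 the nucleophilic end. It expected this match of C2 with C7 to bring the barrier down. The forecaster assumed that the dipole would need only bending, and that the alkyne would lose little. The forecaster reasoned that two pi bonds would be traded for two sigma bonds, and that the aromatic product would add further stabilisation.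

So how high is the barrier? The setting, unless another is named: electronic energy, ωB97M-V/def2-TZVP//B3LYP-D3(BJ)/def2-SVP, the gas phase, with a barrier measured from the separated molecules. The calculation arrives at a barrier of 13.2 kcal/mol in electronic energy above the separated molecules at ωB97M-V/def2-TZVP//B3LYP-D3(BJ)/def2-SVP in the gas phase. On that height: the blind forecast of 12.0 kcal/mol for the barrier in electronic energy above the separated molecules at ωB97M-V/def2-TZVP//B3LYP-D3(BJ)/def2-SVP in the gas phase lies 1.2 kcal/mol under the calculated value and counts as a hit.

Counted from where, though? The two partners also form a complex, and from that minimum you get a barrier of 18.2 kcal/mol in electronic energy above the complex of the two partners at ωB97M-V/def2-TZVP//B3LYP-D3(BJ)/def2-SVP in the gas phase. Counted from the complex of the two partners the barrier in electronic energy at B3LYP-D3(BJ)/def2-SVP in the gas phase is 6.7 kcal/mol higher than counted from the separated molecules. Keep basis-set superposition in mind: with a double-zeta basis, partners that sit close use each other's basis functions, so the complex and the saddle point both come out a few kcal/mol too low relative to the separated molecules.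

What happens when you hold the structures still and change the method? Keeping the structures of the saddle point and of the minima on both sides as B3LYP-D3(BJ)/def2-SVP gave them, the barrier in electronic energy above the separated molecules in the gas phase is 7.1 kcal/mol at B3LYP-D3(BJ)/def2-SVP, 14.9 kcal/mol at M06-2X/def2-TZVP, 7.8 kcal/mol at PBE0-D3(BJ)/def2-SVP, 11.8 kcal/mol at ωB97X-D/def2-SVP and 13.2 kcal/mol at ωB97M-V/def2-TZVP. Go through the shifts one at a time. First, from B3LYP-D3(BJ)/def2-SVP to PBE0-D3(BJ)/def2-SVP//B3LYP-D3(BJ)/def2-SVP the barrier, counted from the separated molecules, moves by 0.7 kcal/mol: the two values count as about the same; both barriers are in electronic energy in the gas phase. Next, from B3LYP-D3(BJ)/def2-SVP to ωB97X-D/def2-SVP//B3LYP-D3(BJ)/def2-SVP the barrier, counted from the separated molecules, rises by 4.7 kcal/mol; both barriers are in electronic energy in the gas phase. Finally, from B3LYP-D3(BJ)/def2-SVP to M06-2X/def2-TZVP//B3LYP-D3(BJ)/def2-SVP the barrier, counted from the separated molecules, rises by 7.8 kcal/mol; both barriers are in electronic energy in the gas phase.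

And where does the step lead? The path closes with a -89.6 kcal/mol reaction energy in electronic energy between the minima at the two ends of the path at ωB97M-V/def2-TZVP//B3LYP-D3(BJ)/def2-SVP in the gas phase. Next comes a -83.2 kcal/mol reaction energy in electronic energy between the minima at the two ends of the path at B3LYP-D3(BJ)/def2-SVP in the gas phase. Then comes a -94.5 kcal/mol reaction energy in electronic energy between the separate, relaxed molecules of the two sides at ωB97M-V/def2-TZVP//B3LYP-D3(BJ)/def2-SVP in the gas phase. The blind forecast of -70.0 kcal/mol for the reaction energy in electronic energy between the separate, relaxed molecules of the two sides at ωB97M-V/def2-TZVP//B3LYP-D3(BJ)/def2-SVP in the gas phase lies 24.5 kcal/mol over the calculated value.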